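`[CH:6]#[N+:2][CH2-:8].C/[CH:9]=[CH:3]/C(F)(F)F>>C[C@H:9]1[CH:6]=[N:2][CH2:8][C@@H:3]1C(F)(F)F`

`[CH:6]#[N+:2][CH2-:8].C/[CH:9]=[CH:3]/C>>C[C@@H:9]1[CH:6]=[N:2][CH2:8][C@H:3]1C`

The two reactions shown share their class: either one, taken from left to right as drawn, is a 1,3-dipolar cycloaddition of a nitrile ylide to an alkene.

In the trifluoromethyl member and the methyl member alike, the left-hand side holds the nitrile ylide `[CH:6]#[N+:2][CH2-:8]`. In it C6 is the end carbon, triply bonded to N2, which carries the positive formal charge, and C8 is a methylene end bonded to N2 and carrying the negative formal charge. Beside it stands an alkene with the double bond C9-C3 and a methyl group on C9. In the trifluoromethyl member this alkene is `C/[CH:9]=[CH:3]/C(F)(F)F`, with the trifluoromethyl group on C3; in the methyl member it is `C/[CH:9]=[CH:3]/C`, with a methyl group on C3. The right-hand side of each reaction is one molecule, a five-membered ring of C9, C6, N2, C8 and C3: `C[C@H:9]1[CH:6]=[N:2][CH2:8][C@@H:3]1C(F)(F)F` for the trifluoromethyl member, `C[C@@H:9]1[CH:6]=[N:2][CH2:8][C@H:3]1C` for the methyl member. Two bonds are new there: C6-C9 forms and C8-C3 forms. C9-C3 drops to a single bond, the carbon-nitrogen triple bond of the ylide stands as a double bond, and both formal charges are gone; no pair of bonded atoms comes apart. The one changed group sits directly on C3, an atom whose bonds change, on each side: on an alkene carbon at the left, on a ring carbon at the right.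

For both members the reaction energy is taken between the separate, relaxed molecules of the two sides, right-hand side less left-hand side; the same structures, optimised at B3LYP-D3(BJ)/def2-SVP, are used for both kinds of energy, and the harmonic frequencies come from that level; a difference of 1.0 kcal/mol or less is too close to call; above that, the lower reaction energy is the more negative or less positive one; neither the level nor the medium changes: each number is a reaction energy at B3LYP-D3(BJ)/def2-SVP in the gas phase; free energy is meant at 298.15 K, with each molecule as an ideal gas at 1 atm; a product that is one molecule has less free motion than the two reactants had, and only the free energy counts that loss of entropy.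

In electronic energy, -72.2 kcal/mol is computed as the reaction energy of the trifluoromethyl member, -68.7 kcal/mol as that of the methyl member, so that the trifluoromethyl member lies 3.5 kcal/mol lower.

For the reaction energy in free energy the calculation returns -52.6 kcal/mol for the trifluoromethyl member and -49.7 kcal/mol for the methyl member; the two differ by 2.9 kcal/mol, with the trifluoromethyl member the lower.

Run the methyl member's reaction forwards and the trifluoromethyl member's backwards, on paper: the energy of that exchange is the methyl member's reaction energy less the trifluoromethyl member's.

As the kind of energy changes, the trifluoromethyl member's reaction energy shifts by +19.6 kcal/mol, the methyl member's by +19.0 kcal/mol: the difference goes from +3.5 kcal/mol to +2.9 kcal/mol, a change of 0.6 kcal/mol.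

For this class the count runs over 149 pairs, which draw on 176 reactions: 0.6 kcal/mol is the median size of a difference's change, 19.3 kcal/mol that of a reaction energy's shift; in eight pairs out of ten the change is 1.0 kcal/mol or less; for the 115 pairs that can be ranked in electronic energy, the ranking in free energy is the same in 103, reversed in none and too close to call in 12; this pair was itself counted.

Given a further pair from this class, no correction is applied: the difference in electronic energy is taken over in free energy, and eight times out of ten that misses by 1.0 kcal/mol or less; the ranking is kept in 103 of 115 ranked pairs; for a single reaction energy the median shift is 19.3 kcal/mol, two times the difference's 0.6 kcal/mol or more; whether the harmonic treatment is right in itself, these counts do not say.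

Held against that rule, this pair's difference changes by 0.6 kcal/mol, within the rule's 1.0 kcal/mol; and the trifluoromethyl member keeps the lower reaction energy from electronic energy to free energy.

How often such an estimate holds was counted on some computed cases of the class; for further cases it may hold less often.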